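I start with what sits on the reacting atoms, and here is the drawing: `C[C@@:6]1(C2OCCO2)[CH2:5][O:7][C:1]1=O>>C[C:6](C1OCCO1)=[CH2:5].O=[C:1]=[O:7]`. C6 carries a methyl group and the acetal carbon of a second ring, and it is bonded to C1 and C5. C5 is a bare methylene, bonded to C6 and O7. C1 is the carbonyl carbon, bonded to O7. The lactone ring in the reactant has four atoms.

Now the bonds. C6-C1 breaks. C5-O7 breaks. C6-C5 rises to a double bond. O7-C1 rises to a double bond. That leaves the alkene `C=C(C)C1OCCO1` and carbon dioxide `O=C=O`. As drawn, from left to right, this step is a loss of carbon dioxide from a beta-lactone ([2+2] cycloreversion to an alkene).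

What should the step cost? The forecaster reasoned that C5 would be left with nothing to stabilize a developing positive charge, and that this should keep the barrier high. It expected the barrier to stay near that of the unsubstituted parent ring, and it expected the alkyl substitution at C6 to lower it slightly.

And the energy of the whole step? The forecaster thought the very strong double bonds of carbon dioxide should outweigh the loss of two sigma bonds. It expected the substituted alkene to add some stabilization, and it concluded that the step should run downhill.

I commit to numbers now. Energies are given in electronic energy at ωB97M-V/def2-TZVP//B3LYP-D3(BJ)/def2-SVP in the gas phase, unless something else is named, and a barrier is counted from the reactant at its lowest located minimum. For this step the calculation gives a barrier in electronic energy above the reactant at its lowest located minimum at ωB97M-V/def2-TZVP//B3LYP-D3(BJ)/def2-SVP in the gas phase that comes to 45.3 kcal/mol. The blind forecast of 41.0 kcal/mol for the barrier in electronic energy above the reactant at its lowest located minimum at ωB97M-V/def2-TZVP//B3LYP-D3(BJ)/def2-SVP in the gas phase came out 4.3 kcal/mol too low.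

Next I keep the geometries and change the method. With the saddle point and the minima on both sides kept as optimised at B3LYP-D3(BJ)/def2-SVP, the barrier in electronic energy above the reactant at its lowest located minimum in the gas phase comes to 41.8 kcal/mol at B3LYP-D3(BJ)/def2-SVP, 46.3 kcal/mol at M06-2X/6-311+G(d,p), 43.6 kcal/mol at PBE0-D3(BJ)/def2-TZVP, 44.8 kcal/mol at ωB97X-D/6-311+G(d,p) and 45.3 kcal/mol at ωB97M-V/def2-TZVP. I take the shifts one at a time. Going from B3LYP-D3(BJ)/def2-SVP to PBE0-D3(BJ)/def2-TZVP//B3LYP-D3(BJ)/def2-SVP, in electronic energy in the gas phase, raises the barrier, counted from the reactant at its lowest located minimum, by 1.8 kcal/mol. Next, going from B3LYP-D3(BJ)/def2-SVP to ωB97X-D/6-311+G(d,p)//B3LYP-D3(BJ)/def2-SVP, in electronic energy in the gas phase, raises the barrier, counted from the reactant at its lowest located minimum, by 3.0 kcal/mol. Last of these, going from B3LYP-D3(BJ)/def2-SVP to M06-2X/6-311+G(d,p)//B3LYP-D3(BJ)/def2-SVP, in electronic energy in the gas phase, raises the barrier, counted from the reactant at its lowest located minimum, by 4.5 kcal/mol.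

Now I put a continuum around the molecule. Going from the gas phase to a conductor-like polarizable continuum model of acetonitrile at B3LYP-D3(BJ)/def2-SVP, in electronic energy, lowers the barrier, counted from the reactant at its lowest located minimum, by 2.0 kcal/mol; going from the gas phase to the SMD (solvation model based on density) continuum model of acetonitrile at B3LYP-D3(BJ)/def2-SVP, in electronic energy, lowers the barrier, counted from the reactant at its lowest located minimum, by 1.8 kcal/mol. Then the second medium. Going from the gas phase to a conductor-like polarizable continuum model of toluene at B3LYP-D3(BJ)/def2-SVP, in electronic energy, lowers the barrier, counted from the reactant at its lowest located minimum, by 1.1 kcal/mol; going from the gas phase to the SMD (solvation model based on density) continuum model of toluene at B3LYP-D3(BJ)/def2-SVP, in electronic energy, moves the barrier, counted from the reactant at its lowest located minimum, by 0.8 kcal/mol, which counts as about the same.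

Where does the step lead? The path ends at one minimum that holds both products. The calculation finds a reaction energy in electronic energy between the minima at the two ends of the path at ωB97M-V/def2-TZVP//B3LYP-D3(BJ)/def2-SVP in the gas phase that comes to -13.5 kcal/mol. Beside it stands a reaction energy in electronic energy between the minima at the two ends of the path at B3LYP-D3(BJ)/def2-SVP in the gas phase that comes to -15.6 kcal/mol. I also relax the two molecules apart. That gives a reaction energy in electronic energy between the separate, relaxed molecules of the two sides at ωB97M-V/def2-TZVP//B3LYP-D3(BJ)/def2-SVP in the gas phase that comes to -8.5 kcal/mol. The blind forecast of -14.0 kcal/mol for the reaction energy in electronic energy between the separate, relaxed molecules of the two sides at ωB97M-V/def2-TZVP//B3LYP-D3(BJ)/def2-SVP in the gas phase came out 5.5 kcal/mol too low.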